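The bonds to be made and those to be altered are read from the labelled reaction `[CH:2]#[N+:5][O-:8].COC(=O)[C:1]#[C:6]c1ccccc1>>COC(=O)[c:1]1[cH:2][n:5][o:8][c:6]1-c1ccccc1`. As drawn, from left to right, this step is a 1,3-dipolar cycloaddition of a nitrile oxide to an alkyne. Two bonds form, C2-C1 and O8-C6, and each joins one molecule to the other. The product holds every atom of the two reactants. The nitrile oxide `[CH:2]#[N+:5][O-:8]` is the parent member of its kind, a chain of the three heavy atoms C2, N5 and O8. C2 bears one hydrogen and no other substituent, and a triple bond joins it to N5. N5 carries the formal positive charge. O8, bonded to N5 by a single bond, carries the formal negative charge. The alkyne `COC(=O)[C:1]#[C:6]c1ccccc1` is methyl phenylpropiolate, and its two ends differ. C1 bears the methyl ester group, attached through the carbonyl carbon, and C6 bears an unsubstituted phenyl group. Neither alkyne carbon carries a hydrogen. The step as drawn pairs the ends in one definite way: C2 bonds to the ester-bearing C1, and O8 bonds to the phenyl-bearing C6. C2-N5, a triple bond in the nitrile oxide, drops to a ring bond of the product, and C1-C6, the triple bond of the alkyne, drops to a ring bond too. At the saddle point the reacting atoms C1, C2, N5, O8 and C6 form a ring of five atoms. The product `COC(=O)[c:1]1[cH:2][n:5][o:8][c:6]1-c1ccccc1` is an isoxazole, in which the new bonds C2-C1 and O8-C6 close a five-membered ring. In it C2 keeps its hydrogen, C1 its ester group and C6 its phenyl group, and no formal charge remains. Counted from the separated molecules; in this class two molecules meet at the saddle point; all at B3LYP-D3(BJ)/def2-SVP in the gas phase, the geometries and harmonic frequencies too. The energy that vibrations keep at absolute zero, the zero-point energy, differs between starting point and saddle point: that difference is added. The barrier goes from 8.0 kcal/mol in electronic energy to 9.0 kcal/mol with zero-point energy: by +1.0 kcal/mol. In the 118 reactions counted for this class the median correction is +0.6 kcal/mol, four in five from +0.3 kcal/mol to +1.0 kcal/mol. For a further reaction of the class: its electronic barrier plus 0.6 kcal/mol, margin 0.4 kcal/mol: enough in at least four of five counted reactions. This reaction's own sum, 8.6 kcal/mol, misses the computed 9.0 kcal/mol by 0.4 kcal/mol: inside the margin.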